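In the reaction `C/[N:7]=[CH:1]/[CH-:9][N+:3]#[C:8]C1CCCC1>>C[n:7]1[cH:1][cH:9][n:3][c:8]1C1CCCC1`, a methyl group sits on N7 and a cyclopentyl group on C8, and these two atoms are the ends of an open chain of five atoms. The step drawn here, read from left to right, is a ring closure of a C-imidoyl nitrile ylide to an imidazole. Between the ends of the chain stand C1, C9 and N3, and C1 and C9 each carry one hydrogen. In the reactant, N7 is doubly bonded to C1, and C1 is singly bonded to C9. C9 carries the formal negative charge and is singly bonded to N3. N3 carries the formal positive charge and is triply bonded to C8. The one new bond is C8-N7, which joins the two ends of the chain. In the same step, C1-N7 drops to a single bond, C9-C1 rises to a double bond and C8-N3 drops to a double bond. The drawn product is neutral, with a five-membered ring that contains all five chain atoms. In this ring, N7 bears the methyl group, C8 bears the cyclopentyl group, C1 and C9 each bear one hydrogen, and N3 bears only its two ring bonds. The two barriers told here count from the reactant at its lowest located minimum; in this class one molecule passes through the saddle point; all at B3LYP-D3(BJ)/def2-SVP, geometries and harmonic frequencies too, as an ideal gas at 298.15 K and 1 atm. The Gibbs free energy of activation is the electronic barrier plus the changes in zero-point energy and thermal enthalpy, plus the entropy term, which is minus the temperature times the change in entropy. For this step the calculation gives 3.7 kcal/mol in electronic energy and 3.9 kcal/mol in free energy: its correction is +0.2 kcal/mol. A lone molecule gives up neither its translation nor much of its rotation on the way up, so the entropy term stays small: +1.1 kcal/mol. In the 77 steps counted for this class the median correction is +0.6 kcal/mol, four in five from +0.1 kcal/mol to +1.2 kcal/mol; this step's correction lies inside that range. To estimate a further step of this class, add 0.6 kcal/mol to its electronic barrier and expect to be within 0.6 kcal/mol, as for at least four in five counted steps. Here: 3.7 kcal/mol plus 0.6 kcal/mol makes 4.3 kcal/mol, against 3.9 kcal/mol computed: 0.4 kcal/mol apart, inside the margin.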